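Question: for the rearrangement `COC(OC)/[CH:9]=[CH:6]/[CH2:5][O:7][C:4](C)=[CH2:8]>>COC(OC)[C@@H:9]([CH2:8][C:4](C)=[O:7])[CH:6]=[CH2:5]`, how high is the barrier at the level of the geometry, and what do the other levels give for it and for the reaction energy?

The bonds change within six atoms: C8, C4, O7, C5, C6 and C9. In the reactant `[CH2:8]=[C:4](C)[O:7][CH2:5]/[CH:6]=[CH:9]/C(OC)OC` these atoms make an open chain. C8 is the methylene end of the enol ether, joined by a double bond to C4, which also bears a methyl group. C4 is bound to O7, and O7 to the methylene carbon C5. C5 is joined to C6, and C6 by a double bond to C9, the carbon next to the dimethyl acetal carbon. The product `[CH2:5]=[CH:6][C@H:9]([CH2:8][C:4](C)=[O:7])C(OC)OC` tells what has to happen. C8-C9 forms. O7-C5 breaks. C4-O7 rises to a double bond, that of a methyl ketone. C5-C6 rises to a double bond, that of a vinyl group. C8-C4 drops to a single bond, and C6-C9 drops to a single bond. C9 becomes a stereocentre. At the saddle point the reacting atoms form a ring of six atoms, and its shape is a chair.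

How much energy does this chair cost, and how much is set free on the way to the ketone? For the convention, the level is B3LYP-D3(BJ)/def2-SVP in the gas phase and the energies are given in electronic energy, unless something else is named; a barrier is counted from the reactant at its lowest located minimum. The optimised structures yield a 25.3 kcal/mol barrier in electronic energy above the reactant at its lowest located minimum at B3LYP-D3(BJ)/def2-SVP in the gas phase. Across the step the calculation finds a reaction energy in electronic energy between the separate, relaxed molecules of the two sides at B3LYP-D3(BJ)/def2-SVP in the gas phase that comes to -23.7 kcal/mol.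

What do the other levels say as single points? The levels with the basis set named next come at the start. One of them has a 29.0 kcal/mol barrier in electronic energy above the reactant at its lowest located minimum at B3LYP/6-31G(d)//B3LYP-D3(BJ)/def2-SVP in the gas phase; set against B3LYP-D3(BJ)/def2-SVP, B3LYP/6-31G(d)//B3LYP-D3(BJ)/def2-SVP raises the barrier, counted from the reactant at its lowest located minimum, by 3.6 kcal/mol, both in electronic energy in the gas phase. Its companion number is a reaction energy in electronic energy between the separate, relaxed molecules of the two sides at B3LYP/6-31G(d)//B3LYP-D3(BJ)/def2-SVP in the gas phase that comes to -19.3 kcal/mol. The second of these levels has a 23.9 kcal/mol barrier in electronic energy above the reactant at its lowest located minimum at B3LYP-D3(BJ)/6-31G(d)//B3LYP-D3(BJ)/def2-SVP in the gas phase; set against B3LYP-D3(BJ)/def2-SVP, B3LYP-D3(BJ)/6-31G(d)//B3LYP-D3(BJ)/def2-SVP lowers the barrier, counted from the reactant at its lowest located minimum, by 1.4 kcal/mol, both in electronic energy in the gas phase. With it goes a reaction energy in electronic energy between the separate, relaxed molecules of the two sides at B3LYP-D3(BJ)/6-31G(d)//B3LYP-D3(BJ)/def2-SVP in the gas phase that comes to -23.2 kcal/mol.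

Three levels remain, and they share a basis set. The one that keeps the name of the geometry's functional has a 25.6 kcal/mol barrier in electronic energy above the reactant at its lowest located minimum at B3LYP-D3(BJ)/def2-TZVP//B3LYP-D3(BJ)/def2-SVP in the gas phase; set against B3LYP-D3(BJ)/def2-SVP, B3LYP-D3(BJ)/def2-TZVP//B3LYP-D3(BJ)/def2-SVP moves the barrier, counted from the reactant at its lowest located minimum, by 0.3 kcal/mol, which counts as about the same, both in electronic energy in the gas phase. For the two sides it has a reaction energy in electronic energy between the separate, relaxed molecules of the two sides at B3LYP-D3(BJ)/def2-TZVP//B3LYP-D3(BJ)/def2-SVP in the gas phase that comes to -20.8 kcal/mol. Next, set against B3LYP-D3(BJ)/def2-SVP, PBE0-D3(BJ)/def2-TZVP//B3LYP-D3(BJ)/def2-SVP raises the barrier, counted from the reactant at its lowest located minimum, by 2.7 kcal/mol, both in electronic energy in the gas phase. Beside that stands a reaction energy in electronic energy between the separate, relaxed molecules of the two sides at PBE0-D3(BJ)/def2-TZVP//B3LYP-D3(BJ)/def2-SVP in the gas phase that comes to -21.5 kcal/mol. At the end of the series, set against B3LYP-D3(BJ)/def2-SVP, ωB97X-D/def2-TZVP//B3LYP-D3(BJ)/def2-SVP raises the barrier, counted from the reactant at its lowest located minimum, by 6.5 kcal/mol, both in electronic energy in the gas phase. For the step as a whole this calculation has a reaction energy in electronic energy between the separate, relaxed molecules of the two sides at ωB97X-D/def2-TZVP//B3LYP-D3(BJ)/def2-SVP in the gas phase that comes to -22.4 kcal/mol.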